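`COC(=O)[C:4]1=[C:9](F)[C@H:5]2O[C@@H:3]1[CH:1]=[CH:8]2`

Notes for later, on one bicyclic ester. The ester group sits on C4 and the fluorine on C9, and these two carbons share a ring double bond. C3 stands next to C4 and C5 stands next to C9, and each of these two bridgehead carbons bears one hydrogen and the bridging oxygen. The other double bond, C1-C8, carries hydrogens alone, with C1 attached to C3 and C8 attached to C5.

The reaction as drawn is `COC(=O)[C:4]1=[C:9](F)[C@H:5]2O[C@@H:3]1[CH:1]=[CH:8]2>>COC(=O)[c:4]1[c:9](F)[cH:5]o[cH:3]1.[CH:8]#[CH:1]`. The reactant holds a six-membered carbon ring, and the oxygen bridge across it also makes two five-membered rings that share that oxygen. On the right stand two molecules: `COC(=O)c1cocc1F`, a furan with the ester group and the fluorine on neighbouring carbons, and `C#C`, acetylene.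

Now walk through the atoms. The unit made of C1 and C8 leaves, so C5-C8 and C3-C1 break in the same step. Two carbon-carbon single bonds break and none forms, so one molecule becomes two. The oxygen stays on C3 and C5 and becomes the furan oxygen. C3 and C5 each start with four neighbours and end with three. With the furan written in localised bonds, C5-C9 rises to a double bond, C4-C3 rises to a double bond, and C9-C4 drops to a single bond. C1-C8 becomes the triple bond of acetylene. The two ends of the bicycle differ as drawn: C3 is attached to the carbon with the ester group, C5 to the carbon with the fluorine, so C5-C8 and C3-C1 are two different bonds in this molecule.

How high is the saddle point for this cleavage?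

Energies are electronic, at B3LYP-D3(BJ)/def2-SVP; the barrier is counted from the minimum at the reactant end of the path; each number in a solvent rests on single points at the gas-phase geometries and is set against the gas phase; 0.5 kcal/mol or less counts as about the same. For the loss of acetylene from the bicycle, the calculation gives a barrier of 38.7 kcal/mol in the gas phase. In acetonitrile the conductor-like model raises the barrier by 0.1 kcal/mol and SMD raises it by 1.4 kcal/mol: the first counts as about the same as in the gas phase. In toluene the conductor-like model leaves the barrier unchanged to the tenth of a kcal/mol and SMD raises it by 1.6 kcal/mol: the first counts as about the same as in the gas phase. Acetonitrile and toluene leave the barrier about where the other does, 0.1 kcal/mol apart, both in the conductor-like model. By charge is meant the IAO charge. The labelled atoms are the six carbons of the ring as drawn, C1, C3, C4, C5, C8 and C9; at them C5-C8 and C3-C1 break, C5-C9 and C4-C3 rise to double bonds, C9-C4 drops to a single bond and C1-C8 becomes a triple bond. Signs aside, the labelled atoms bear about as much charge at the transition state as at the reactant end of the path. In every 100 steps computed alike whose labelled atoms bear about as much charge, signs aside, at the transition state, acetonitrile in the conductor-like model lowers the barrier in 51, raises it in 16 and leaves it about the same in 33: this step belongs to the 33 with about the same barrier; in SMD acetonitrile raises this step's barrier.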